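Question: for the rearrangement of `C#C[C:7]1([O:6]C)[O:5][CH:3]1O` to `C#C[C:7](=[O:5])[CH:3](O)[O:6]C`, which bonds change, and how high is the barrier at each of the levels applied to the same set of optimised structures?

Answer. Two bonds have to be broken and one has to be made. C3-O5 breaks, and with it the three-membered ring of C7, O5 and C3 in the reactant opens. C7-O6 breaks, which releases the methoxy oxygen from C7. C3-O6 forms, so the methoxy group ends on the neighbouring carbon, the one that already carries the hydroxyl group. C7-O5 rises to a double bond, and C7, still attached to the ethynyl group, becomes a ketone carbon. The whole change reads `C#C[C:7]1([O:6]C)[O:5][CH:3]1O>>C#C[C:7](=[O:5])[CH:3](O)[O:6]C`. At the saddle point the reacting atoms C3, O5, C7 and O6 form a ring of four atoms.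

The drawn structures say what changes; they give no energy. How high is the climb to this saddle point, and where does the product lie against the reactant? How much does each number move when the level is changed? A convention is needed here: what follows is electronic energy at B3LYP-D3(BJ)/def2-SVP in the gas phase wherever nothing else is named, with each barrier counted from the minimum at the reactant end of the path.

At the level of the geometries the calculation gives a barrier of 37.9 kcal/mol in electronic energy above the minimum at the reactant end of the path at B3LYP-D3(BJ)/def2-SVP in the gas phase. For the step as a whole it gives a reaction energy of -16.2 kcal/mol in electronic energy between the minima at the two ends of the path at B3LYP-D3(BJ)/def2-SVP in the gas phase.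

The other two levels are single points on these stationary structures, taken one functional at a time. With the next functional the calculation gives a barrier of 46.3 kcal/mol in electronic energy above the minimum at the reactant end of the path at M06-2X/def2-TZVP//B3LYP-D3(BJ)/def2-SVP in the gas phase. Against the starting value, going from B3LYP-D3(BJ)/def2-SVP to M06-2X/def2-TZVP//B3LYP-D3(BJ)/def2-SVP, in electronic energy in the gas phase, raises the barrier, counted from the minimum at the reactant end of the path, by 8.4 kcal/mol. The product end comes out with a reaction energy of -11.7 kcal/mol in electronic energy between the minima at the two ends of the path at M06-2X/def2-TZVP//B3LYP-D3(BJ)/def2-SVP in the gas phase.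

With the remaining functional the calculation gives a barrier of 41.2 kcal/mol in electronic energy above the minimum at the reactant end of the path at ωB97M-V/def2-TZVP//B3LYP-D3(BJ)/def2-SVP in the gas phase. Here going from B3LYP-D3(BJ)/def2-SVP to ωB97M-V/def2-TZVP//B3LYP-D3(BJ)/def2-SVP, in electronic energy in the gas phase, raises the barrier, counted from the minimum at the reactant end of the path, by 3.3 kcal/mol. For the two ends of the path the calculation gives a reaction energy of -13.5 kcal/mol in electronic energy between the minima at the two ends of the path at ωB97M-V/def2-TZVP//B3LYP-D3(BJ)/def2-SVP in the gas phase.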